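`FC(F)(F)[C:8]#[CH:6].C[S:3][OH:9]>>C[S@@:3](/[CH:6]=[CH:8]/C(F)(F)F)=[O:9]`

`O=[N+]([O-])c1ccc([C:8]#[CH:6])cc1.C[S:3][OH:9]>>C[S@@:3](/[CH:6]=[CH:8]/c1ccc([N+](=O)[O-])cc1)=[O:9]`

As drawn, from left to right, either reaction is a syn addition of a sulfenic acid to an alkyne over five centres, giving the vinyl sulfoxide.

Common to the trifluoromethyl member and the 4-nitrophenyl member is the sulfenic acid, in which a methyl group stands on S3, S3 is bonded to O9, and O9 carries H9. Common to them as well is the reacting part of the alkyne: a terminal triple bond, C8-C6, with a hydrogen atom on C6. In both members, C8-H9 forms, C6-S3 forms and O9-H9 breaks, in the same step. C8-C6, drawn as a triple bond in the alkyne, is drawn as a double bond in the product, and S3 stays bonded to O9, there with a double bond as drawn. The one group that differs stands on C8, an atom that gains a bond to the former H9. In the trifluoromethyl member it is a trifluoromethyl group, joined to C8 through its carbon. In the 4-nitrophenyl member it is a benzene ring joined to C8, and the nitro group stands at the ring position para to that link. Each product is a vinyl sulfoxide: S3, with its methyl group and O9, is bonded to C6; C8 bears the former H9 and the group that differs; sulfur and that group stand trans across the double bond as drawn.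

A gap is called only where it is larger than 1.0 kcal/mol; both members' barriers are counted from the separated molecules; one set of geometries, from the gas phase, serves both media; the barriers are told in electronic energy, all of them at B3LYP-D3(BJ)/def2-SVP. In the gas phase, the trifluoromethyl member has a barrier of 3.3 kcal/mol and the 4-nitrophenyl member one of 8.5 kcal/mol; between the two lies a gap of 5.2 kcal/mol, the trifluoromethyl member being the lower. The barriers in a conductor-like polarizable continuum model of acetonitrile are 4.8 kcal/mol for the trifluoromethyl member and 9.9 kcal/mol for the 4-nitrophenyl member: the two lie 5.1 kcal/mol apart, and the trifluoromethyl member has the lower barrier. Set against the gas phase, the conductor-like model of acetonitrile moves the trifluoromethyl member's barrier by +1.5 kcal/mol and the 4-nitrophenyl member's by +1.4 kcal/mol; the gap between the two, counted as the 4-nitrophenyl member's barrier less the trifluoromethyl member's, changes from +5.2 kcal/mol to +5.1 kcal/mol, by 0.1 kcal/mol. With 212 pairs of 169 reactions of this class counted, the same change of medium moves a barrier by 2.8 kcal/mol in the median and a pair's gap by 0.3 kcal/mol, sizes without sign; eight of ten gaps move by 0.8 kcal/mol or less; among the 99 pairs with a called gap in the gas phase the order is the same in the conductor-like model of acetonitrile for 84, the other way round for none and too close to call for 15; the count holds this pair too. Turning to a further pair of the class, the estimate of the gap in the conductor-like model of acetonitrile is the gap in the gas phase, to within 0.8 kcal/mol in eight cases of ten; a single barrier is another matter: its median move, 2.8 kcal/mol, is at least twice the gap's, 0.3 kcal/mol; how true the continuum model is lies outside these numbers. Here the gap moves by 0.1 kcal/mol and so lies within the 0.8 kcal/mol that eight of ten keep; the order of the two holds, with the trifluoromethyl member the lower in the gas phase as in the conductor-like model of acetonitrile.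

How often such an estimate holds was counted on some computed cases of the class; for further cases it may hold less often.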